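Notes to self on `C[C:8](C)=[N:1]/[C:5](N)=[CH:9]\N>>C[C:8]1(C)[N:1]=[C:5](N)[CH:9]1N`. Start with who sits where. C8 carries two methyl groups and is doubly bonded to N1. N1 is singly bonded to C5, which bears an amino group and is doubly bonded to C9. C9 has one hydrogen and an amino group of its own. The chain of reacting atoms therefore runs C8, N1, C5, C9, with the two carbon ends unconnected in `CC(C)=N/C(N)=C\N`.

In the product `C[C:8]1(C)[N:1]=[C:5](N)[CH:9]1N` those ends are joined. C8-C9 forms. C8-N1 drops to a single bond, C5-N1 rises to a double bond, and C5-C9 drops to a single bond. At the saddle point the reacting atoms form a ring of four atoms. The saddle point and the minima on both sides were optimised at B3LYP-D3(BJ)/def2-SVP in the gas phase; the other levels are single points on those geometries.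

Questions to keep in mind. How high is the barrier for closing this ring? How much does that number move when the level changes? What does the dispersion term alone do to it? Does the reaction energy keep its sign from level to level?

Convention before any energy: unless something else is named, an energy here is an electronic energy at B3LYP-D3(BJ)/def2-SVP in the gas phase, and a barrier is counted from the minimum at the reactant end of the path.

Shifts come ahead of absolute values. For the dispersion term, at B3LYP-D3(BJ)/def2-SVP, in electronic energy, the D3(BJ) dispersion term moves the barrier, counted from the minimum at the reactant end of the path, by 0.5 kcal/mol, which counts as about the same. Going on to the other level, set against B3LYP-D3(BJ)/def2-SVP, ωB97M-V/def2-TZVP//B3LYP-D3(BJ)/def2-SVP moves the barrier, counted from the minimum at the reactant end of the path, by 0.8 kcal/mol, which counts as about the same, both in electronic energy in the gas phase.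

Now the barriers themselves, same order of levels. The geometry's own level yields a 40.6 kcal/mol barrier in electronic energy above the minimum at the reactant end of the path at B3LYP-D3(BJ)/def2-SVP in the gas phase. With the dispersion term taken off, the calculation finds a 41.1 kcal/mol barrier in electronic energy above the minimum at the reactant end of the path at B3LYP/def2-SVP//B3LYP-D3(BJ)/def2-SVP in the gas phase. The last single point comes out as a 41.4 kcal/mol barrier in electronic energy above the minimum at the reactant end of the path at ωB97M-V/def2-TZVP//B3LYP-D3(BJ)/def2-SVP in the gas phase.

Reaction energies get their own paragraph, again in that order. The ring closure has a 1.7 kcal/mol reaction energy in electronic energy between the minima at the two ends of the path at B3LYP-D3(BJ)/def2-SVP in the gas phase. Next to it stands a 1.6 kcal/mol reaction energy in electronic energy between the minima at the two ends of the path at B3LYP/def2-SVP//B3LYP-D3(BJ)/def2-SVP in the gas phase. The third entry is a -3.5 kcal/mol reaction energy in electronic energy between the minima at the two ends of the path at ωB97M-V/def2-TZVP//B3LYP-D3(BJ)/def2-SVP in the gas phase.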